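A student asks: how far along its path does the saddle point of this step lie, `CC[C:5](C(=[OH+])/[CH:3]=[CH:8]/CC)=[CH2:2]>>CC[C+:5]1C(O)=[CH:3][C@H:8](CC)[CH2:2]1`?

One bond has to be made: C2-C8 forms. None has to be broken outright. The reactant has two carbon-carbon double bonds, and each gives up its double-bond status: C2-C5 drops to a single bond, and C3-C8 drops to a single bond. The step drawn here, read from left to right, is a Nazarov cyclisation.

Let us go through the reactant slowly, atom by atom. It is a cation, and its formal positive charge stands on the oxygen. That oxygen carries one hydrogen and is doubly bonded to a central carbon that has no label. The central carbon joins two alkene arms. One arm begins at C5, which is doubly bonded to the terminal methylene carbon C2. The other arm begins at C3, which is doubly bonded to C8.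

Now look at what each reacting atom bears. C2 bears two hydrogens. C5 bears an ethyl group and stands next to the central carbon. C3 bears one hydrogen and also stands next to the central carbon. C8 bears one hydrogen and an ethyl group. Count along the chain from C2 through C5, the central carbon and C3 to C8, and you reach five carbons, so joining the two ends closes a five-membered ring.

Next, read the product in the same way. It is again a cation, but the formal positive charge now stands on the ring carbon C5, which still bears its ethyl group. The oxygen is a neutral hydroxyl group on the central carbon, and that carbon is now doubly bonded to its neighbour C3, which gives an enol unit inside the ring. C2 has become a ring methylene group between C5 and C8. C8 is drawn as a stereocentre, with its hydrogen and its ethyl group beside its two ring neighbours, C2 and C3.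

Counted from the minimum at the reactant end of the path, the energies are electronic, at B3LYP-D3(BJ)/def2-SVP in the gas phase; how far a bond has come is measured by the share made of its change in Wiberg bond order from end to end of the path. 15.1 kcal/mol up to the saddle point, -7.2 kcal/mol from end to end of the path. The saddle point has C2-C8 at 2.13 Å (bond order 0.42). 40%: so far the forming bond has come at the saddle point; over 134 steps of the class, computed alike, the median is 40%, and the middle eight tenths run from 33% to 50%: this step lies inside that span. Halved at the median of their reaction energies, -5.8 kcal/mol, these steps show a median of 36% at the saddle points of the half with the lower reaction energies and of 46% in the other half: in this class the bonds have come less far at the saddle points of the steps with the lower reaction energies; this step is of the half with the lower reaction energies. Its class beside two others computed alike, in the order of their median reaction energies; each gives that median and the median of how far the bonds have come at the saddle points: 69 steps of the kind a 1,3-dipolar cycloaddition of a nitrile ylide to an alkyne: -89.7 kcal/mol, 17%; 45 steps of the kind a gas-phase addition of the O-H bond of a single water or alcohol molecule across a carbonyl oxide: -31.3 kcal/mol, 27%; this step's own class, 134 steps: -5.8 kcal/mol, 40%. Eight of ten or more of the steps of this step's class keep within 10 points of its median; allow for as much on a next step of the class; less far the lower that next step's reaction energy.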